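How much does the barrier of this step depend on the level of theory?

Let us start with the structures as drawn, `N[O:9][CH2:1][CH2:6][CH:5]=O>>[CH2:1]=[CH2:6].N[O:9][CH:5]=O`. On the left is an open chain. O9 carries an amino group on one side and the methylene carbon C1 on the other. C1 is bonded to a second methylene carbon, C6, and C6 carries the aldehyde carbon C5. On the right stand two molecules: ethene, made of C1 and C6, and `N[O:9][CH:5]=O`, in which the formyl carbon C5 now sits on O9.

Comparing the two sides tells us which bonds change. C5-O9 forms, while C6-C5 and C1-O9 break. C1-C6 rises to a double bond. All of this happens in the same step, and at the saddle point the reacting atoms O9, C1, C6 and C5 form a ring of four atoms.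

The saddle point and the minima on both sides were optimised at B3LYP-D3(BJ)/def2-SVP, and every other level is a single point on those geometries. That leaves two open questions. What does each other level do to the barrier, and how high is the barrier at each one?

Unless something else is named, an energy here is an electronic energy at B3LYP-D3(BJ)/def2-SVP in the gas phase, and a barrier is counted from the minimum at the reactant end of the path. Start with the dispersion term. At B3LYP-D3(BJ)/def2-SVP, in electronic energy, the D3(BJ) dispersion term moves the barrier, counted from the minimum at the reactant end of the path, by 0.4 kcal/mol, which counts as about the same. One shift remains. Going from B3LYP-D3(BJ)/def2-SVP to ωB97M-V/def2-TZVP//B3LYP-D3(BJ)/def2-SVP, in electronic energy in the gas phase, raises the barrier, counted from the minimum at the reactant end of the path, by 3.7 kcal/mol.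

Now for the barriers themselves, in that same order of levels. With the saddle point and the minima on both sides kept as optimised at B3LYP-D3(BJ)/def2-SVP, the barrier in electronic energy above the minimum at the reactant end of the path in the gas phase comes to 58.2 kcal/mol at B3LYP-D3(BJ)/def2-SVP, 58.6 kcal/mol at B3LYP/def2-SVP and 61.9 kcal/mol at ωB97M-V/def2-TZVP.

The other end of the path can be asked about in the same way: what separates the open chain from the two products? Starting again from the geometry's own level, the step has a reaction energy of 5.9 kcal/mol in electronic energy between the minima at the two ends of the path at B3LYP-D3(BJ)/def2-SVP in the gas phase. Next comes a reaction energy of 4.5 kcal/mol in electronic energy between the minima at the two ends of the path at B3LYP/def2-SVP//B3LYP-D3(BJ)/def2-SVP in the gas phase. The last of the three is a reaction energy of 6.1 kcal/mol in electronic energy between the minima at the two ends of the path at ωB97M-V/def2-TZVP//B3LYP-D3(BJ)/def2-SVP in the gas phase.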